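The bonds to be made in `[N-:3]=[N+:7]=[O:4].Brc1ccc(C[C:1]#[CH:9])cc1>>Brc1ccc(C[c:1]2[n:3][n:7][o:4][cH:9]2)cc1` are O4-C9 and N3-C1. As drawn, from left to right, this step is a 1,3-dipolar cycloaddition of nitrous oxide to an alkyne.

What is each molecule? Nitrous oxide, `[N-:3]=[N+:7]=[O:4]`, is a chain of three atoms in which N7 is bonded to both N3 and O4. N7 carries a formal positive charge and N3 a formal negative charge. The alkyne, `[CH:9]#[C:1]Cc1ccc(Br)cc1`, has its triple bond between C1 and C9.

What sits at the reacting atoms? N3 and O4 are the two ends of the chain and bear nothing else. C9 carries a hydrogen. C1 carries a methylene group, and that methylene joins a benzene ring with a bromine atom para to it.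

What becomes of the bonds already there? C9-C1, triple in the alkyne, is drawn as a ring bond in the product. O4-N7 and N7-N3, double in nitrous oxide, are drawn as ring bonds there as well. The product, `Brc1ccc(C[c:1]2[cH:9][o:4][n:7][n:3]2)cc1`, holds a five-membered ring of C1, N3, N7, O4 and C9, and the formal charges of N3 and N7 are gone.

No structure was relaxed in a solvent model: each such model acts on the gas-phase geometries as they are; all barriers rest on electronic energies from B3LYP-D3(BJ)/def2-SVP; the zero of every barrier is the separated molecules. In the gas phase this step's barrier is 23.6 kcal/mol; in a conductor-like polarizable continuum model of toluene it is 24.5 kcal/mol, and the shift is +0.9 kcal/mol. Taking the 99 counted steps of the class together, the median of the shifts is +1.0 kcal/mol, and +0.8 kcal/mol to +1.3 kcal/mol is the span of eight in ten; this step, itself counted, lies within that span. With a further step of the class in view, the estimate of the barrier in the conductor-like model of toluene is the value in the gas phase plus 1.0 kcal/mol; the margin on that is 0.3 kcal/mol, the farthest that the span runs from its median; such a margin leaves the continuum model's own error aside. Worked through for this step, 23.6 kcal/mol plus 1.0 kcal/mol equals 24.6 kcal/mol; the calculation in the conductor-like model of toluene gives 24.5 kcal/mol; the two lie 0.1 kcal/mol apart, inside the margin; had nothing been added, 0.9 kcal/mol would lie between the two.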